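`Fc1ccc([C@@H]2C[C:6](=[O:4])c3ccccc3N2)c(F)c1.[RuH:5]<-1<-2<-3<-4<-56(<-[NH:3](C)CC[O]6)<-[cH]6[c]5([cH]4[cH]1[c]2([cH]36)C(C)C)C`

Next to Ru5 we write the hydride H5 and the amine nitrogen N3 carrying H3, and beside the complex stands the ketone partner with C6 and O4: `Fc1ccc([C@@H]2C[C:6](=[O:4])c3ccccc3N2)c(F)c1.[RuH:5]<-1<-2<-3<-4<-56(<-[NH:3](C)CC[O]6)<-[cH]6[c]5([cH]4[cH]1[c]2([cH]36)C(C)C)C>>Fc1ccc([C@@H]2C[C@@H:6]([OH:4])c3ccccc3N2)c(F)c1.[Ru:5]<-1<-2<-3<-4<-56(<-[c]7([cH]5[cH]1[c]4(C)[cH]3[cH]72)C(C)C)[O]CC[N:3]6C`

In the starting complex Ru5 bears cymene and an amino alkoxide. The step is the reduction of a carbonyl group by a ruthenium hydride and the amine bound beside it. In the drawing C6-H5 and O4-H3 form while Ru5-H5 and N3-H3 break. The source of both geometries and energies is the neural network potential OrbMol v2. At the start and at the end the two drawn molecules make up a single complex. In the arrangement computed, the aromatic ring on C6 faces the ring ligand of Ru5.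

The forecaster had the drawing, the kind of step, the method and a note on the starting form, but no number. The forecaster judged H5 a good hydride donor, with the neutral ring ligand and the alkoxide oxygen both pushing electron density onto ruthenium. It reasoned that the acidic H3 already held the ketone through a hydrogen bond to O4, and it expected a concerted but asynchronous step, with H5 reaching C6 first and H3 lagging, perhaps until after the saddle point. It judged the ketone a poor acceptor, as the ring nitrogen donates through the fused arene into the carbonyl, and it expected a higher barrier and a later saddle point than for a simple aryl ketone. It reasoned that the contact between the fused arene and the ring ligand offset part of that cost, and that a start already held together carried no entropy term, leaving a modest electronic barrier. It expected a mildly uphill product, which gave up the carbonyl conjugation and left an unsaturated metal with an amido nitrogen, repaid only in part by nitrogen and oxygen donation and the new bonds. At the transition state it expected the bond from C6 to H5 still well stretched and the bond from Ru5 to H5 only a little longer than in the hydride.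

We turn to the energies. OrbMol v2 imitates ωB97M-V/def2-TZVPD, and a small network trained at that level on like steps corrected its electronic energies. Electronic energies hold no zero-point energy, while a hydrogen moves in this step. Barriers count from the starting form, as gas-phase electronic energy. We read off an activation barrier of 16.2 kcal/mol. One conformer and arrangement of the partners was followed, and a lower one is not ruled out. The guess of 10.0 kcal/mol for the barrier turned out 6.2 kcal/mol too low. The end lies 6.5 kcal/mol above the start, and the board also carries a barrier that comes to 9.7 kcal/mol for the way back. The forecast of 5.0 kcal/mol for end minus start was 1.5 kcal/mol too low.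

We move to the atoms themselves. At the transition state C6-H5 measures 1.21 Å, and at the saddle point Ru5-H5 reads 1.97 Å. On C6-H5 in the transition state the forecaster gave 1.55 Å, which is 0.34 Å too long. The guess for Ru5-H5 at the transition state, 1.75 Å, turned out 0.22 Å too short. O4-H3 reads 1.36 Å in the transition structure, and at the transition state N3-H3 reads 1.15 Å. At the saddle point O4-C6 stands at 1.33 Å, and Ru5-N3 is 2.11 Å in the transition structure. The angle Ru5-H5-C6 measures 156° at the saddle point, and at the saddle point the angle N3-H3-O4 comes to 172°. The hydride still bridges metal and carbon at the saddle point, nearer to carbon, while the proton is on the move.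

We finish with the fine print. No bond lengths are given for the start and the end, as too few were checked. The path runs through to the alcohol, and it is less sure that no ion pair, with the hydride alone moved, lies on the way behind a saddle point of its own. The other steps of the cycle were not calculated.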